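`[CH:8]#[N+:9][S-:3].C[C:7](C)=[CH:1]c1ncco1`

How does the barrier of this ring closure change when the group on C8 changes?

Start with what stands on the reacting atoms. For the hydrogen member the reaction is `[CH:8]#[N+:9][S-:3].C[C:7](C)=[CH:1]c1ncco1>>C[C:7]1(C)[S:3][N:9]=[CH:8][C@@H:1]1c1ncco1`. C8 is the carbon end of the chain C8, N9, S3, and S3 is its sulfur end. The other partner, `C[C:7](C)=[CH:1]c1ncco1`, is the same in all four members: C1 carries the oxazole ring and one hydrogen, and C7 carries two methyl groups. Two bonds form, C8-C1 and S3-C7. C1-C7 drops to a single bond, and C8-N9, drawn triple in the reactant, is drawn double in the product. The product `CC1(C)SN=C[C@@H]1c1ncco1` holds a five-membered ring with sulfur and nitrogen side by side.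

Only the group on C8 differs, and it sits directly on a reacting atom, beside the new C8-C1 bond. The hydrogen member has `[CH:8]#[N+:9][S-:3]`. The other three place a carbon on C8: the methyl member `CC#[N+][S-]`, the cyanomethyl member `N#CCC#[N+][S-]` and the difluoromethyl member `FC(F)C#[N+][S-]`. In the cyanomethyl member that carbon bears a cyano group, in the difluoromethyl member it bears two fluorines, and in the methyl member it bears hydrogens alone.

From these structures the forecaster reasoned that the filled orbital of the alkene would pair with the empty orbital of the other partner. It reasoned that a group pulling electron density from C8 would lower that empty orbital and lower the barrier. A group pushing density in should do the opposite. The forecaster expected that the difluoromethyl group would give the lowest barrier as the strongest inductive acceptor. The cyanomethyl group should come second because it would withdraw through one intervening carbon. The hydrogen member should come third, and the methyl group should give the highest barrier as a weak donor.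

For all the energies that come next, the level is ωB97M-V/def2-TZVP//B3LYP-D3(BJ)/def2-SVP in the gas phase and the energies are given in electronic energy, unless something else is named; a barrier is counted from the separated molecules. Turning to the barriers themselves, the blind forecast that the barriers would rise in the order the difluoromethyl member, the cyanomethyl member, the hydrogen member and the methyl member holds as far as the calculation tells them apart: in rising order of the barrier in electronic energy above the separated molecules at ωB97M-V/def2-TZVP//B3LYP-D3(BJ)/def2-SVP in the gas phase: the cyanomethyl member, 6.7 kcal/mol, and the difluoromethyl member, 7.6 kcal/mol, about the same; the methyl member, 10.3 kcal/mol, and the hydrogen member, 11.1 kcal/mol, about the same. Across the series the calculation gives a range of 4.4 kcal/mol between the lowest and the highest value of the barrier in electronic energy above the separated molecules at ωB97M-V/def2-TZVP//B3LYP-D3(BJ)/def2-SVP in the gas phase in the series. Beside it stands a range of 5.1 kcal/mol between the lowest and the highest value of the barrier in electronic energy above the separated molecules at B3LYP-D3(BJ)/def2-SVP in the gas phase in the series.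

What else changes from member to member? Start with the two ends of the step, reactants and product. In rising order of the reaction energy in electronic energy between the separate, relaxed molecules of the two sides at ωB97M-V/def2-TZVP//B3LYP-D3(BJ)/def2-SVP in the gas phase: the cyanomethyl member, -56.6 kcal/mol, and the difluoromethyl member, -55.8 kcal/mol, about the same; the hydrogen member, -49.1 kcal/mol; the methyl member, -46.3 kcal/mol.

Does the reaction energy go along with the barrier here?

Among the four members, in every pair that differs in both, the lower barrier in electronic energy above the separated molecules at ωB97M-V/def2-TZVP//B3LYP-D3(BJ)/def2-SVP in the gas phase goes with the lower reaction energy between the separate, relaxed molecules of the two sides.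

Now to the transition state itself. Take C8-C1: in rising order of the length of C8-C1 at the transition state: the difluoromethyl member, 2.19 Å, and the hydrogen member, 2.20 Å, about the same; the cyanomethyl member, 2.24 Å, and the methyl member, 2.24 Å, about the same. For its partner S3-C7, in rising order of the length of S3-C7 at the transition state: the methyl member, 2.60 Å; the cyanomethyl member, 2.67 Å; the difluoromethyl member, 2.75 Å, and the hydrogen member, 2.77 Å, about the same.

And the S3-C7 distance at the transition state, does it go with the barrier?

Among the four members, in two of the three pairs that differ in both, the lower barrier in electronic energy above the separated molecules at ωB97M-V/def2-TZVP//B3LYP-D3(BJ)/def2-SVP in the gas phase goes with the longer S3-C7 distance at the transition state, in the other one with the shorter: the two do not go one way together; in one further pair the barrier differs though that distance does not.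

Last comes the progress of the bonds. For this, bond orders are Wiberg bond orders in the IAO basis, at B3LYP-D3(BJ)/def2-SVP. The transition state is early in all four members. On average the two forming bonds stand at 30% of their change in bond order at the transition state of the hydrogen member, and on average the two forming bonds stand at 30% of their change in bond order at the transition state of the cyanomethyl member. For the other two members, on average the two forming bonds stand at 30% of their change in bond order at the transition state of the difluoromethyl member, and on average the two forming bonds stand at 32% of their change in bond order at the transition state of the methyl member. Bond by bond, at the transition state of the hydrogen member, C8-C1 and S3-C7 are about equally far along, and at the transition state of the cyanomethyl member, S3-C7 and C8-C1 are about equally far along. S3-C7 and C8-C1 are about equally far along at the transition state of the methyl member.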